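The same atoms and the same bonds stand on both sides of this step, and one drawing serves for both: `N#Cc1cc(S(=O)(=O)Nc2nccs2)ccc1[O:3][c:1]1ccc(C2CC2)[cH:8][c:2]1-[c:6]1[cH:4]cn[n:7]1[CH3:5]`. The step is the passage of two joined aromatic rings through one plane. The axis is the bond C2-C6, which joins a benzene ring to a pyrazole ring. The benzene ring carries a cyclopropyl group on the carbon bonded to C8. From C1, an ether link through O3 runs to a second benzene ring, which holds a nitrile beside the oxygen and, opposite the oxygen, a sulfonamide whose nitrogen bears a thiazole ring. The turn carries the pyrazole ring and its methyl group about the axis, while every substituent stays attached at its own atom. Around C2-C6, C8 bears a hydrogen, C1 bears an ether oxygen, C4 bears a hydrogen and N7 bears a methyl group. In the flat form C1 lines up with C4, and C8 with N7. The other way through the plane, with C1 facing N7, was not computed.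

The drawing leaves several matters open. How far do the rings stand from one plane at each of the three points? Which contact is tightest along each edge of the ring pair? Do the axis and the angle beside it give way during the passage? How much energy does the passage cost, and does the end lie above the start?

The twist of one ring against the other goes from about 50° at the start to 2° at the saddle point and to about 65° at the end. The torsion angle C1-C2-C6-N7 is 179° at the saddle point. Consider first the edge of the ring pair that holds C1 and C4. The nearest approach on that side is O3···H4 at 2.23 Å. The opposite edge holds C8 and the methyl group on N7. At the saddle point H8···H5 is down to 2.03 Å. At the start the angle C8-C2-C6 is 121°, at the saddle point 123°, at the end 121°. C2-C6 moves from 1.47 Å through 1.48 Å at the saddle point to 1.47 Å.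

All of this is for the gas phase, in electronic energy, with barriers taken from the minimum where the turn starts; a free energy is named as such. In place of DFT stands OrbMol v2, a neural network potential whose teacher was ωB97M-V/def2-TZVPD; only one starting conformer was followed. The passage demands a climb of 6.2 kcal/mol in electronic energy to the saddle point. The step ends 1.6 kcal/mol above where it began in electronic energy. The end point then faces 4.6 kcal/mol in electronic energy for the reverse step. The thermal treatment gives a free energy barrier of 7.4 kcal/mol at 298 K, low modes after Grimme. The free energy of the step comes to 0.3 kcal/mol.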